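`CC(C)/[CH:5]=[S+:8]/[O-:2].O=C(C(F)(F)F)[CH:3]=[CH2:7]>>CC(C)[C@H:5]1[S:8][O:2][C@@H:3](C(=O)C(F)(F)F)[CH2:7]1`

`CC(C)/[CH:5]=[S+:8]/[O-:2].O=C[CH:3]=[CH2:7]>>CC(C)[C@@H:5]1[S:8][O:2][C@H:3](C=O)[CH2:7]1`

Each of the two reactions drawn here, read from left to right, is a 1,3-dipolar cycloaddition of a sulfine (a thiocarbonyl oxide) to an alkene.

Same in the trifluoroacetyl member and the formyl member: the sulfine, with its chain C5, S8, O2, an isopropyl group and one hydrogen on C5, a formal positive charge on S8 and a formal negative charge on O2. Also the same is the reacting pair of the alkene, a terminal methylene C7 double-bonded to C3, which carries one hydrogen. In both reactions two bonds form: C5-C7 and O2-C3. C5-S8 drops to a single bond, and C7-C3 drops to a single bond. No drawn bond breaks, and the formal charges on S8 and O2 are gone from the products. The one group changed is the acyl group on C3, an atom that gains a bond. The trifluoroacetyl member has a ketone carbonyl there, its carbon bearing a trifluoromethyl group; the formyl member has an aldehyde carbonyl, its carbon bearing hydrogen. Each product is a five-membered ring, running S8, O2, C3, C7, C5, with sulfur bonded to oxygen. The ring carries the isopropyl group on C5 and the acyl group on C3, with C7 as its methylene.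

One set of geometries, from B3LYP-D3(BJ)/def2-SVP, serves both levels; a barrier means, for both members, the height above the separated molecules; all barriers here are electronic energies in the gas phase; no lower barrier is named where the two lie within 1.0 kcal/mol. Each member's transition state is the endo one; the exo paths are not compared here.

At B3LYP/def2-SVP the calculation gives 15.0 kcal/mol for the trifluoroacetyl member and 15.8 kcal/mol for the formyl member: 0.8 kcal/mol apart, and so too close to call.

At B3LYP-D3(BJ)/def2-SVP, the trifluoroacetyl member has a barrier of 5.3 kcal/mol and the formyl member one of 7.4 kcal/mol; between the two lies a gap of 2.1 kcal/mol, the trifluoroacetyl member being the lower.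

Set against B3LYP/def2-SVP, B3LYP-D3(BJ)/def2-SVP moves the trifluoroacetyl member's barrier by -9.7 kcal/mol and the formyl member's by -8.4 kcal/mol; with its sign, as the formyl member's barrier less the trifluoroacetyl member's, the gap reads +0.8 kcal/mol and then +2.1 kcal/mol: a move of 1.3 kcal/mol.

Taking the counted pairs of the class together, 436 pairs of 356 reactions, a single barrier moves by a median of 10.2 kcal/mol, the gap of a pair by a median of 0.6 kcal/mol, signs left aside; eight of ten gaps stay within 1.1 kcal/mol; of the 280 pairs whose gap is called at B3LYP/def2-SVP, the order at B3LYP-D3(BJ)/def2-SVP is the same in 250, the reverse in none and too close to call in 30; this pair is among those counted.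

Turning to a further pair of the class, the gap at B3LYP/def2-SVP stands for the gap at B3LYP-D3(BJ)/def2-SVP, give or take 1.1 kcal/mol in eight cases of ten; a barrier by itself moves by 10.2 kcal/mol in the median, at least twice as far as a gap (0.6 kcal/mol); these numbers leave aside how near either level comes to the truth.

This pair's gap moves by 1.3 kcal/mol, beyond the allowance of 1.1 kcal/mol; and an order that cannot be called at B3LYP/def2-SVP is called at B3LYP-D3(BJ)/def2-SVP: the lower barrier is the trifluoroacetyl member's.

How often such an estimate holds was counted on some computed cases of the class; for further cases it may hold less often.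

A basis as small as def2-SVP describes oxidised sulfur poorly. The barriers are better taken from ωB97M-V/def2-TZVP, which on the same geometries gives 18.3 kcal/mol for the trifluoroacetyl member and 19.0 kcal/mol for the formyl member. By those values the two barriers are too close to rank.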